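How far along its path does the saddle point of this step lie, and does that go with the other steps of its class?

That is a good question, and the place to begin is the drawing itself, with the groups on the atoms that react: `O=[C:3]=[CH:8]Cl.FC(F)(F)[CH:7]=[O:9]>>O=[C:3]1[C@H:8](Cl)[C@H:7](C(F)(F)F)[O:9]1`. Two small molecules stand on the left. In `O=[C:3]=[CH:8]Cl`, C8 bears a chlorine atom and one hydrogen atom, and it is doubly bonded to C3. C3 bears no hydrogen atom, and its other double bond goes to an oxygen atom that carries no label. In `FC(F)(F)[CH:7]=[O:9]`, C7 bears a trifluoromethyl group and one hydrogen atom, and it is doubly bonded to O9. The step drawn here, read from left to right, is a [2+2] cycloaddition of a ketene with a carbonyl compound to a beta-lactone.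

Now follow the atoms from left to right. Two bonds form: C8-C7 and C3-O9. The new bond C8-C7 joins the carbon bearing the chlorine atom to the carbon bearing the trifluoromethyl group. The new bond C3-O9 joins the central carbon of the ketene to the oxygen atom of the aldehyde. Nothing leaves either partner, and every atom on the left reappears in `O=[C:3]1[C@H:8](Cl)[C@H:7](C(F)(F)F)[O:9]1`. C8-C3 drops to a single bond, and C7-O9 drops to a single bond.

Next, walk around the product. Its ring has four members, and they run C3, C8, C7, O9 and back to C3. The unlabelled oxygen atom stays outside that ring, doubly bonded to C3 on both sides of the arrow. The chlorine atom stays on C8 and the trifluoromethyl group stays on C7, so these two substituents end up on neighbouring ring atoms. Each of those two carbons also keeps its hydrogen atom. C8 now has four different neighbours: hydrogen, chlorine, C3 and C7. C7 has four different neighbours as well: hydrogen, the trifluoromethyl group, C8 and O9. Both are stereocentres in the product as drawn. O9 now stands between C7 and C3.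

What remains is to place the saddle point between the two ends of the path, with the new bonds C8-C7 and C3-O9 as the measure.

Energies are electronic, at B3LYP-D3(BJ)/def2-SVP in the gas phase, counted from the complex of the two partners; how far a bond has come means the share made of its change in Wiberg bond order between the path's two ends. The step has a barrier of 16.8 kcal/mol and a reaction energy of -36.2 kcal/mol. At the saddle point C8-C7 measures 2.11 Å (bond order 0.35) and C3-O9 measures 2.09 Å (bond order 0.23). There the two forming bonds have come 29% of their way on the mean; in its class, 342 steps computed alike, the median is 34% and eight of ten lie between 29% and 41%: this step lies at the lower edge of that span, within a point of its end. Cut in two at their median reaction energy, -30.7 kcal/mol, these steps part so: the more downhill half has its saddle points at a median of 32%, the other half at 36%: 4 points apart, the more downhill half the less far along, but step by step the tie is weak (a correlation of +0.33 between reaction energy and progress; under +0.50): in this class the two halves do not part clearly; this step is of the more downhill half. Three classes, computed alike and ordered by their median reaction energies, each with that median and, behind it, the median of how far the bonds have come at its saddle points: 233 steps of the kind a 1,3-dipolar cycloaddition of a diazo compound to an alkyne: -44.0 kcal/mol, 27%; this step's own class, 342 steps: -30.7 kcal/mol, 34%; 67 steps of the kind a [1,7]-sigmatropic hydrogen shift: -3.7 kcal/mol, 49%. In this step's class the bonds have come within 7 points of the class's median in eight of ten or more of the steps: so much to allow for on a next step of the class.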